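Look at what sits around the reacting atoms in `C[C:8](C)=[CH:6][N+](=O)[O-].Fc1ccc([C:10](=[O:4])[O:5][OH:9])cc1>>C[C:8]1(C)[C@@H:6]([N+](=O)[O-])[O:9]1.Fc1ccc([C:10]([OH:4])=[O:5])cc1`. The step drawn here, read from left to right, is an epoxidation of an alkene by a peracid (the Prilezhaev reaction).

On the left stands the alkene `C[C:8](C)=[CH:6][N+](=O)[O-]`, with a double bond between C8 and C6. C8 carries two methyl groups. C6 carries one hydrogen and a nitro group, drawn with a formal plus charge on nitrogen and a formal minus charge on one oxygen. Its partner is the peracid `[O:4]=[C:10]([O:5][OH:9])c1ccc(F)cc1`, which has a para-fluorophenyl ring on the carbonyl carbon C10. O4 is the carbonyl oxygen of this peracid, O5 is the single-bonded oxygen on C10, and the chain runs on from O5 to O9 and from O9 to H9.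

On the right stand the epoxide `C[C:8]1(C)[O:9][C@@H:6]1[N+](=O)[O-]` and the carboxylic acid `[O:5]=[C:10]([OH:4])c1ccc(F)cc1`. The epoxide is a three-membered ring of two carbons and one oxygen. Its oxygen is O9, which bridges the old alkene carbons: C8-O9 and C6-O9 are new bonds, O9-O5 breaks, and C8-C6 drops to a single bond. O9-H9 breaks as well, and H9-O4 forms in the same step. On C10, the C10-O4 bond drops to a single bond and O5-C10 rises to a double bond. O5 is the carbonyl oxygen of the acid, and O4 is its hydroxyl oxygen. C6 is a stereocentre in the epoxide, and one hand of it is drawn.

Everything here is at B3LYP-D3(BJ)/def2-SVP in the gas phase, the geometries and harmonic frequencies too; in this class two molecules become two others; a reaction energy here is the product side's energy less the reactant side's, taken between the separate, relaxed molecules of the two sides. This step's reaction energy is -50.0 kcal/mol in electronic energy and -48.8 kcal/mol with zero-point energy: a correction of +1.2 kcal/mol. Zero-point energy is what vibrations hold even at absolute zero: the correction is the product side's zero-point energy less the reactant side's. Across all classes, over 2,071 computed steps in which two molecules become two others (none larger than 23 non-hydrogen atoms), the median correction is +1.2 kcal/mol, four in five from -0.2 kcal/mol to +1.8 kcal/mol; so a step of no known class is estimated by its electronic reaction energy plus 1.2 kcal/mol, with 1.4 kcal/mol as the margin. A step run backwards has the opposite correction, though, so that estimate holds only for steps like those counted. In this class by itself 503 steps are counted: a median correction of +1.4 kcal/mol, with four in five from +1.0 kcal/mol to +1.7 kcal/mol; this step's own correction lies inside that range. The class's rule gives a further step's reaction energy with zero-point energy as its electronic reaction energy plus 1.4 kcal/mol, give or take 0.4 kcal/mol (how far that range reaches from its median); the two margins come from how far the corrections scatter; the error of the level itself is in neither. On this step the rule by the count of molecules gives -48.8 kcal/mol, which is the computed value to the tenth. Worked with the class's median, -50.0 kcal/mol plus 1.4 kcal/mol comes to -48.6 kcal/mol, 0.2 kcal/mol from the computed -48.8 kcal/mol, inside the class's margin of 0.4 kcal/mol; here the coarser rule comes nearer.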